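How far along its path does the saddle point of this step lie, and where does that stand among steps of its kind?

Let us start with what the drawing tells you about the groups on and beside the reacting atoms: `CN(C)C(=O)[C@@H]1C[C@@H:4]2[CH:3]=[CH:1][C@H:8]1[C:6](=O)[O:7]2>>O=[C:6]=[O:7].CN(C)C(=O)[C@@H]1C[CH:4]=[CH:3][CH:1]=[CH:8]1`. Look at C8 in the reactant. It carries one hydrogen, the ester carbonyl carbon C6, the doubly bonded carbon C1 and a ring carbon with a hydrogen of its own. That neighbouring ring carbon bears the dimethylamide group, whose carbonyl carbon is bonded to the ring and whose nitrogen holds two methyl groups. The amide therefore sits beside C8 and stands on no reacting atom itself. Now look at C4. It carries one hydrogen, the ester oxygen O7, the doubly bonded carbon C3 and a ring methylene group, and that methylene links C4 to the amide-bearing carbon. C1 and C3 each hold one hydrogen and are joined by a double bond. C6 holds its carbonyl oxygen and is bonded to O7 and to C8.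

Trace the carbon skeleton and you find a six-membered ring, spanned by an ester bridge of one carbon and one oxygen. Going round from C8, you pass C1, C3, C4, the methylene and the amide-bearing carbon, and then you are home again.

As drawn, from left to right, this step is a retro-Diels-Alder loss of carbon dioxide from the bicyclic adduct of a 2-pyrone and an alkene.

Two bonds break in this step: C8-C6 and C4-O7. These are the two links that tie the ester bridge to the ring, and breaking them frees the bridge as `O=[C:6]=[O:7]`, carbon dioxide. In that fragment O7-C6 rises to a double bond, and C6 keeps its original carbonyl oxygen. In the ring, C8-C1 rises to a double bond, C3-C4 rises to a double bond, and C1-C3 drops to a single bond. The ring that remains is `CN(C)C(=O)[C@H]1[CH:8]=[CH:1][CH:3]=[CH:4]C1`, a cyclohexadiene. C4 and C8 are now doubly bonded carbons, each with its one hydrogen. The dimethylamide group stays on its ring carbon beside C8, and the methylene stays beside C4. One molecule goes in and two come out.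

How far a bond has come means the share that it has made of its change in Wiberg bond order between the path's two ends; energies are electronic, at B3LYP-D3(BJ)/def2-SVP, in the gas phase, counted from the minimum at the reactant end of the path. The step has a barrier of 30.1 kcal/mol and a reaction energy of -5.6 kcal/mol. The saddle point in numbers: C8-C6 1.76 Å (bond order 0.61) and C4-O7 2.23 Å (bond order 0.25). At the saddle point the two breaking bonds have come 54% of their way on the mean; its class, 246 steps computed alike, has a median of 54%, with eight of ten from 53% to 55%: this step lies at that median. Of these steps the half with a reaction energy of -9.5 kcal/mol or under has its saddle points at a median of 54%, the other half at 54%: within a point of each other: in this class the two halves do not part; this step is of the less downhill half. Taken class by class, 167 classes computed alike: the classes' saddle points lie at a median of 26% in the third with the most downhill median reaction energies (-107.9 kcal/mol to -35.0 kcal/mol), 39% in the middle third, 51% in the third at the uphill end (-7.8 kcal/mol to +38.4 kcal/mol); this step's class, at -9.5 kcal/mol, belongs to the middle third; for related steps textbooks know this direction, the more downhill the earlier the saddle point, as the Hammond postulate. Of every 100 steps of this step's class 0 have the bond in C8-C6's place further along at the saddle point, 100 the one in C4-O7's place, and in 0 the two are level or no call can be made; in this step C4-O7 is the further along. Eight of ten or more of the steps of this step's class keep within one point of its median; allow for as much on a next step of the class.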